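I read the groups off the drawing first: `CC[C:5](=O)[O:4]/[CH:9]=[N:7]/c1cccc([N+](=O)[O-])c1>>CC[C:5](=O)[N:7](c1cccc([N+](=O)[O-])c1)[CH:9]=[O:4]`. C5 is a carbonyl carbon with an ethyl group on it. O4 links C5 to C9. C9 carries one hydrogen and a double bond to N7. N7 carries a benzene ring, and a nitro group stands meta to N7 on that ring. On the right, C5 is bonded to N7, and C9 is a formyl carbon double-bonded to O4. So N7-C5 forms and O4-C5 breaks. C9-O4 rises to a double bond and C9-N7 drops to a single bond. The step drawn here, read from left to right, is a Mumm rearrangement.

How hard is that? The forecaster pictured a cyclic saddle point through N7, C5, O4 and C9. It reasoned that this geometry should give poor overlap between the nitrogen lone pair and the carbonyl at C5. The forecaster judged N7 a weak nucleophile. It reasoned that the aryl ring should draw off the lone pair and that the nitro group should pull away further density. It expected these features to raise the barrier noticeably.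

And the end of the path? The forecaster reasoned that an amide-type carbon-nitrogen bond and the formyl carbonyl should outweigh the bonds given up. It expected a clearly downhill step, moderated because the nitrogen lone pair would be shared by two acyl groups and an electron-poor ring.

I turn to energies now. Here the level is ωB97M-V/def2-TZVP//B3LYP-D3(BJ)/def2-SVP in the gas phase, energies are told in electronic energy and a barrier is measured from the reactant at its lowest located minimum, save where something else is named. The calculation finds a barrier that comes to 24.5 kcal/mol above the reactant at its lowest located minimum, in electronic energy at ωB97M-V/def2-TZVP//B3LYP-D3(BJ)/def2-SVP in the gas phase. The blind forecast of 31.0 kcal/mol for the barrier in electronic energy above the reactant at its lowest located minimum at ωB97M-V/def2-TZVP//B3LYP-D3(BJ)/def2-SVP in the gas phase was 6.5 kcal/mol too high.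

I go through the kinds of energy one at a time. Zero-point energy is the vibrational energy a molecule keeps even in its lowest vibrational state. With that term in, I have a barrier that comes to 23.8 kcal/mol above the reactant at its lowest located minimum, in electronic energy with zero-point energy at ωB97M-V/def2-TZVP//B3LYP-D3(BJ)/def2-SVP in the gas phase. Enthalpy is next, and I write down a barrier that comes to 23.4 kcal/mol above the reactant at its lowest located minimum, in enthalpy at ωB97M-V/def2-TZVP//B3LYP-D3(BJ)/def2-SVP in the gas phase. Free energy comes after that, with a barrier that comes to 24.7 kcal/mol above the reactant at its lowest located minimum, in free energy (harmonic, 1 atm) at ωB97M-V/def2-TZVP//B3LYP-D3(BJ)/def2-SVP in the gas phase. The low modes get their own treatment, which leaves a barrier that comes to 24.4 kcal/mol above the reactant at its lowest located minimum, in free energy (low modes after Grimme, 1 atm) at ωB97M-V/def2-TZVP//B3LYP-D3(BJ)/def2-SVP in the gas phase. The standard state comes last, and I settle on a barrier that comes to 24.4 kcal/mol above the reactant at its lowest located minimum, in free energy (low modes after Grimme, 1 M) at ωB97M-V/def2-TZVP//B3LYP-D3(BJ)/def2-SVP in the gas phase.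

Now the destination. I start with a reaction energy of -15.5 kcal/mol between the minima at the two ends of the path, in electronic energy at B3LYP-D3(BJ)/def2-SVP in the gas phase. I then take a reaction energy of -13.5 kcal/mol between the minima at the two ends of the path, in electronic energy at ωB97M-V/def2-TZVP//B3LYP-D3(BJ)/def2-SVP in the gas phase. I close with a reaction energy of -9.2 kcal/mol between the reactant and the product, each at its lowest located minimum, in electronic energy at ωB97M-V/def2-TZVP//B3LYP-D3(BJ)/def2-SVP in the gas phase. The blind forecast of -17.0 kcal/mol for the reaction energy in electronic energy between the reactant and the product, each at its lowest located minimum at ωB97M-V/def2-TZVP//B3LYP-D3(BJ)/def2-SVP in the gas phase was 7.8 kcal/mol too low.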